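How high is the barrier when this pyridine takes an oxygen atom from the peracid, and how far does that number differ from one level of theory to another?

Start with the bonds that have to be made and broken, and read them off the step as drawn: `c1cc(C2CC2)c[n:4]c1.C[C:3](=[O:1])[O:6][OH:7]>>c1cc(C2CC2)c[n+:4]([O-:7])c1.C[C:3]([OH:1])=[O:6]`. N4-O7 and H7-O1 form, while O7-H7 and O7-O6 break. Around C3 the drawing changes too: C3-O1 drops to a single bond and O6-C3 rises to a double bond. N4 stands in a six-membered ring that carries a cyclopropyl group, and that three-membered ring is drawn alike on both sides. On the right, N4 has a formal positive charge and O7 a formal negative one, and the former H7 now sits on O1.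

The step drawn here, read from left to right, is an oxidation of a pyridine at nitrogen to its N-oxide by a peracid.

The saddle point and the minima on both sides were optimised at B3LYP-D3(BJ)/def2-SVP, and every other level here is a single point on those geometries. Two questions stay open. How high does the saddle point stand above the separated molecules at that level? And what does each of the other levels give for this same saddle point and for the reaction energy?

Energies are given in electronic energy at B3LYP-D3(BJ)/def2-SVP in the gas phase and a barrier is counted from the separated molecules, unless something else is named. The calculation gives the step a barrier of 11.5 kcal/mol in electronic energy above the separated molecules at B3LYP-D3(BJ)/def2-SVP in the gas phase. The step as a whole comes with a reaction energy of -26.1 kcal/mol in electronic energy between the separate, relaxed molecules of the two sides at B3LYP-D3(BJ)/def2-SVP in the gas phase.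

Now take the other levels one after another. Begin with the level that carries the same name without the dispersion term. Here the saddle point has a barrier of 14.5 kcal/mol in electronic energy above the separated molecules at B3LYP/def2-SVP//B3LYP-D3(BJ)/def2-SVP in the gas phase. For the whole step this single point has a reaction energy of -25.7 kcal/mol in electronic energy between the separate, relaxed molecules of the two sides at B3LYP/def2-SVP//B3LYP-D3(BJ)/def2-SVP in the gas phase. At B3LYP-D3(BJ)/def2-SVP, in electronic energy, the D3(BJ) dispersion term lowers the barrier, counted from the separated molecules, by 3.0 kcal/mol.

The next level keeps the basis set and changes the functional. This single point delivers a barrier of 15.2 kcal/mol in electronic energy above the separated molecules at PBE0-D3(BJ)/def2-SVP//B3LYP-D3(BJ)/def2-SVP in the gas phase. The whole step then carries a reaction energy of -27.8 kcal/mol in electronic energy between the separate, relaxed molecules of the two sides at PBE0-D3(BJ)/def2-SVP//B3LYP-D3(BJ)/def2-SVP in the gas phase. With B3LYP-D3(BJ)/def2-SVP as the reference, PBE0-D3(BJ)/def2-SVP//B3LYP-D3(BJ)/def2-SVP gives a barrier, counted from the separated molecules, that is 3.7 kcal/mol higher, in electronic energy in the gas phase.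

Two levels remain, and they share a basis set with each other. The next one to take up is M06-2X/6-311+G(d,p). The saddle point receives a barrier of 23.7 kcal/mol in electronic energy above the separated molecules at M06-2X/6-311+G(d,p)//B3LYP-D3(BJ)/def2-SVP in the gas phase. For the whole step there is a reaction energy of -25.2 kcal/mol in electronic energy between the separate, relaxed molecules of the two sides at M06-2X/6-311+G(d,p)//B3LYP-D3(BJ)/def2-SVP in the gas phase. With B3LYP-D3(BJ)/def2-SVP as the reference, M06-2X/6-311+G(d,p)//B3LYP-D3(BJ)/def2-SVP gives a barrier, counted from the separated molecules, that is 12.2 kcal/mol higher, in electronic energy in the gas phase.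

That leaves ωB97X-D/6-311+G(d,p). On the same structures the saddle point has a barrier of 18.7 kcal/mol in electronic energy above the separated molecules at ωB97X-D/6-311+G(d,p)//B3LYP-D3(BJ)/def2-SVP in the gas phase. The whole step comes with a reaction energy of -26.8 kcal/mol in electronic energy between the separate, relaxed molecules of the two sides at ωB97X-D/6-311+G(d,p)//B3LYP-D3(BJ)/def2-SVP in the gas phase. With B3LYP-D3(BJ)/def2-SVP as the reference, ωB97X-D/6-311+G(d,p)//B3LYP-D3(BJ)/def2-SVP gives a barrier, counted from the separated molecules, that is 7.2 kcal/mol higher, in electronic energy in the gas phase.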